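Let us begin with what the forecaster had in front of it. It saw the two structures, the bonds that change, the level, the medium and what was asked. It saw no number from the calculation: no energy, no distance, no bond order. We put the same thing on the board, the step as drawn: `FC(F)(F)c1ccc([N+:5]#[C-:3])cc1.C[c:7]1[n:11][n:6][c:8](C)[n:10][n:2]1>>C[C@:7]12/[C:3](=[N:5]\c3ccc(C(F)(F)F)cc3)[C@:8](C)([N:6]=[N:11]1)[N:10]=[N:2]2`.

The step drawn here, read from left to right, is a [4+1] cycloaddition of an isocyanide to a 1,2,4,5-tetrazine.

Partner A is `[C-:3]#[N+:5]c1ccc(C(F)(F)F)cc1`, which bears C3 and N5, and partner B is `C[c:7]1[n:11][n:6][c:8](C)[n:10][n:2]1`, which bears N2, N6, C7, C8, N10 and N11.

Let us read the drawing slowly. Partner B is a six-membered ring in which C7 and C8 stand opposite each other, each carrying a methyl group, with the nitrogen pairs N2-N10 and N6-N11 between them. Partner A ends in the carbon C3, joined to N5, and N5 carries the aryl ring with its trifluoromethyl group. On the right of the arrow C3 is bonded to both C7 and C8, so two bonds form, C3-C7 and C3-C8. There N2-N10 and N6-N11 are drawn as double bonds, and C3-N5 is drawn double as well.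

Now the forecaster's reasoning. The forecaster reasoned that C3 would act as nucleophile and electrophile at once, like a carbene. Its lone pair should reach toward one ring carbon, say C7, while its empty orbital should accept density from the ring. The forecaster concluded that the two new bonds would form out of step, with C3 closer to C7 than to C8 at the saddle point. For the height of the climb, the two methyl groups were expected to push electrons into the ring and raise the barrier. The trifluoromethyl group should weaken the push of the lone pair on C3 and raise the barrier again. The forecaster argued that the ring would have to give up part of its stabilisation before the new nitrogen-nitrogen double bonds were in place. The forecaster judged a height for the barrier from these effects and a length for each forming bond from its picture of the approach. The forecaster pictured a central transition state, midway between the partners and the bicyclic product.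

Now we turn to the calculation. To talk about heights we need a convention: barriers are counted from the complex of the two partners; unless something else is named they are given in electronic energy, in the gas phase, at ωB97M-V/def2-TZVP//B3LYP-D3(BJ)/def2-SVP. The calculation gives a barrier in electronic energy above the complex of the two partners at ωB97M-V/def2-TZVP//B3LYP-D3(BJ)/def2-SVP in the gas phase that comes to 24.6 kcal/mol. The blind forecast of 18.0 kcal/mol for the barrier in electronic energy above the complex of the two partners at ωB97M-V/def2-TZVP//B3LYP-D3(BJ)/def2-SVP in the gas phase came out 6.6 kcal/mol too low.

For the step as a whole we have a reaction energy in electronic energy between the minima at the two ends of the path at ωB97M-V/def2-TZVP//B3LYP-D3(BJ)/def2-SVP in the gas phase that comes to -4.2 kcal/mol.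

Next, the geometry of the saddle point, which has a single imaginary frequency of 320i cm-1. The optimised structure has a C3-C7 distance of 2.08 Å at the transition state. The forecast of 2.05 Å for C3-C7 came out 0.03 Å too short, which counts as a hit. Beside it stands a C3-C8 distance of 2.01 Å. The forecast of 2.55 Å for C3-C8 came out 0.54 Å too long.

Which pair of frontier orbitals stands closest? The gap from the HOMO of partner B to the LUMO of partner A at B3LYP-D3(BJ)/def2-SVP, 4.2 eV, is smaller than the gap from the HOMO of partner A to the LUMO of partner B at B3LYP-D3(BJ)/def2-SVP, 5.0 eV.

Now the electrons and the bonds themselves. By bond order is meant the Wiberg bond order in the IAO basis, by charge the IAO charge, at B3LYP-D3(BJ)/def2-SVP. How much charge moves between the partners? Partner A has given up 0.18 e of charge at the transition state, and partner B has taken up 0.18 e of charge at the transition state.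

In the ring, the two nitrogen pairs stand at an N2-N10 bond order of 1.60 at the transition state and an N6-N11 bond order of 1.60. We also read a C3-N5 bond order of 2.40. And the two new bonds? The saddle point has a C3-C7 bond order of 0.36 and a C3-C8 bond order of 0.40. C3-C7 has covered 40% of the way to its product bond order, and C3-C8 has covered 45% of the way to its product bond order. On average the two forming bonds stand at 43% of their change in bond order, and the calculation has a synchronicity of 0.94 at the transition state. The forecast that the new bonds would form out of step, with C3 closer to C7, does not hold: they form nearly in step. The blind forecast that the transition state would be central holds: the saddle point is central.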